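We write up the step and go straight to its bonds: `CCC[C@@H](CN1CCCC1)[C:2](c1ccc(C)cc1)=[O:6].[FeH2:3]<-1<-2(<-[P:5](CC[NH:4]2CC[P]1(C)C)(C)C)<-[C-]#[O+]>>CCC[C@@H](CN1CCCC1)[C@H:2](c1ccc(C)cc1)[O-:6].[FeH+:3]<-1<-2(<-[C-]#[O+])<-[P](C)(C)CC[NH:4]1CC[P:5]2(C)C`. As drawn, C2-H3a forms, and Fe3-H3a breaks. What happens here is the shift of a hydride from a pincer complex of iron to a carbonyl group, as far as the ion pair. The ligands on Fe3 at the start include carbon monoxide and an amine pincer with two dimethylphosphino arms. We also read H3b and H3a on Fe3, and H4 on the amine N4. OrbMol v2 (a neural network potential) produced coordinates and energies. The partner is a ketone: C2 carries O6, a para-methylphenyl ring and a branched carbon bearing a propyl chain and a pyrrolidinylmethyl group. The two drawn molecules form one complex at the start, and all three points were treated with paired spins, as a singlet.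

The forecaster had the structures, the type of step, the method and a remark on the start, but no number. The forecaster judged Fe3-H3a weak and strongly hydridic, held against H3b or another strong donor, and it reasoned that the electron-rich phosphino arms added to this push while the single carbon monoxide only partly offset it. It expected H4 on N4 to hydrogen-bond to O6, polarising the carbonyl and steering C2 toward H3a without prior contact with the metal. It judged the ketone less willing than a simple aldehyde, reasoning that the aryl ring conjugated with the carbonyl, the para methyl donated slightly and the branched alpha carbon crowded the approach to C2. It reasoned that the pyrrolidine nitrogen, with no proton to offer, added bulk and little help, and it expected these factors to raise the barrier moderately. It expected a modestly uphill result, reasoning that charge separation in the gas phase left a cationic iron and an alkoxide with nothing around them, while electrostatic attraction, a short hydrogen bond between O6 and H4 and the new carbon-hydrogen bond recovered most of the cost. It reasoned that an uphill step called for a somewhat late saddle point, with Fe3-H3a stretched and C2-H3a still well short of a full bond.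

Now we turn to the calculation. OrbMol v2 aims to copy ωB97M-V/def2-TZVPD, and a small network taught at that level on like steps corrected its electronic energies. Zero-point energy is left out of the electronic energies, while a hydrogen moves in this step. How far up do we climb? Gas-phase electronic energy is meant, measured from the starting form. We reach a saddle point 8.3 kcal/mol above the start. The barrier is counted from a single arrangement and conformer of the partners, and a lower one may exist. The guess of 12.0 kcal/mol for the barrier ended up 3.7 kcal/mol too high. Where do we finish? Counted from the start, the final form is 3.5 kcal/mol higher, which leaves a return barrier of 4.8 kcal/mol. The forecast of 5.0 kcal/mol for end minus start ended up 1.5 kcal/mol too high.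

Next we follow the moving hydrogen. At the top C2-H3a comes to 1.63 Å, and the guess for C2-H3a in the transition structure, 1.50 Å, came out 0.13 Å too short. Fe3-H3a is 1.65 Å at the top, and for Fe3-H3a at the transition state the guess came to 1.68 Å, 0.03 Å too long. We put the neighbouring contacts on the board too. At the top O6···H4 comes to 1.76 Å, and N4-H4 stands at 1.03 Å at the top. O6-C2 is 1.26 Å at the top. Fe3-H3b stands at 1.55 Å at the top, and Fe3-P5 measures 2.18 Å at the top. Fe3-N4 measures 2.07 Å at the top.

Finally we look at what the step leaves us. At the end H4 is still on N4 and holds O6, and the two ions lie together as a pair. At the end H3a still bridges to Fe3, though the drawing shows no bond. Bond lengths at the start and the end are left out, as too few were checked.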